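What does the transition state of this step look like, and how high is its barrier: `CC(=O)O[C:1]([CH:3]=[CH2:8])=[CH2:2].C[C:6](C)=[CH:9][N+](=O)[O-]>>CC(=O)O[C:1]1=[CH:3][CH2:8][C@H:9]([N+](=O)[O-])[C:6](C)(C)[CH2:2]1`?

The forecaster reasoned on seeing the structures that the ester oxygen on C1 would push electron density into the conjugated chain and make C2 the nucleophilic end. It reasoned that the nitro group on C9 would pull electrons away and leave C6 as the electrophilic end. The main electronic contact should then be C2 to C6. The forecaster judged that the two methyl groups on C6 would work against that contact. It expected this cost to win in the geometry, with C8-C9 the shorter bond at the transition state and C2-C6 the longer one. The forecaster argued that the nitro group would carry the negative charge gathering on C9. An alkene with a nitro group and a chain with an oxygen on it should react readily, and the methyl groups should add to the barrier; from these two opposing effects the forecaster guessed one figure for the barrier. It concluded that the transition state should be central in overall progress, with one bond advanced and the other only beginning.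

Now let us put that reasoning aside and read the drawing with care, one thing at a time. As drawn, from left to right, this step is a Diels-Alder reaction. Partner A is `[CH2:8]=[CH:3][C:1](=[CH2:2])OC(C)=O`, which bears C1, C2, C3 and C8, and partner B is `C[C:6](C)=[CH:9][N+](=O)[O-]`, which bears C6 and C9. Read the labels slowly, and sketch the ring on paper if that helps. Two bonds form, C8-C9 and C2-C6, and they close a ring of six carbon atoms in the product. C3-C1 rises to a double bond in that ring, while C8-C3, C1-C2 and C9-C6 each drop to a single bond. The nitro group stays on C9, the two methyl groups stay on C6, and the ester group stays on C1.

Let us look at the two partners as they stand apart. Partner A has the HOMO of partner A at -6.5 eV at B3LYP-D3(BJ)/def2-SVP and the LUMO of partner A at -1.2 eV at B3LYP-D3(BJ)/def2-SVP. Partner B has the HOMO of partner B at -7.7 eV at B3LYP-D3(BJ)/def2-SVP and the LUMO of partner B at -2.3 eV at B3LYP-D3(BJ)/def2-SVP. Pairing them across, the gap from the HOMO of partner A to the LUMO of partner B at B3LYP-D3(BJ)/def2-SVP, 4.2 eV, is smaller than the gap from the HOMO of partner B to the LUMO of partner A at B3LYP-D3(BJ)/def2-SVP, 6.6 eV.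

Now go to the meeting of the two molecules. The calculation locates a saddle point with a single imaginary frequency of 455i cm-1. It is the endo transition state, and its reacting atoms form a ring of six atoms. Take the new bond at the nitro-bearing carbon. The optimised structure has a C8-C9 distance of 2.35 Å at the transition state. The forecast of 2.15 Å for C8-C9 proved 0.20 Å too short. Next comes the new bond at the carbon with the two methyl groups, where the same structure has a C2-C6 distance of 2.14 Å. The forecast of 2.45 Å for C2-C6 proved 0.31 Å too long. For comparison, the finished ring has a C8-C9 distance of 1.53 Å at the product end of the path and a C2-C6 distance of 1.55 Å. Look at the motion along the imaginary mode as well: of the stretching of the two forming bonds in the imaginary mode, C8-C9 makes up 43%, and of the stretching of the two forming bonds in the imaginary mode, C2-C6 makes up 57%.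

Next we turn to bond orders. The charges are IAO charges and the bond orders are of Wiberg's kind, in the IAO basis, at B3LYP-D3(BJ)/def2-SVP. The saddle point shows C8-C9 with a bond order of 0.29 at the transition state and C2-C6 with a bond order of 0.41. The old chain of partner A shows C3-C1 with a bond order of 1.30, C8-C3 with a bond order of 1.57 and C1-C2 with a bond order of 1.42. In partner B the calculation has C9-C6 with a bond order of 1.38. C8-C9 has covered 29% of the way to its product bond order, and C2-C6 has covered 42% of the way to its product bond order. The two forming bonds have made 35% of their change in bond order on average. Along the path the bonds change in one stage. On the position of the saddle point, the blind forecast that the transition state would be central does not hold: the saddle point is early.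

That leaves the energies, and here a convention helps. Unless something else is named, an energy here is an enthalpy at ωB97M-V/def2-TZVP on geometries from B3LYP-D3(BJ)/def2-SVP in the gas phase and a barrier is counted from the separated molecules. The step as a whole has a reaction energy of -46.7 kcal/mol between the separate, relaxed molecules of the two sides, in enthalpy at ωB97M-V/def2-TZVP//B3LYP-D3(BJ)/def2-SVP in the gas phase. When the saddle point is split into its two partners, the 19.6 kcal/mol of electronic energy to distort partner A, the 15.9 kcal/mol of electronic energy to distort partner B and the electronic interaction energy of -22.2 kcal/mol between them add up to the barrier of 13.3 kcal/mol in electronic energy above the separated molecules at B3LYP-D3(BJ)/def2-SVP in the gas phase. One more question is the surrounding medium. The barrier, counted from the separated molecules, moves by 0.3 kcal/mol on the way from the gas phase into the SMD (solvation model based on density) continuum model of acetonitrile, at B3LYP-D3(BJ)/def2-SVP, in electronic energy: the two values count as about the same.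

Finally, the height of the barrier. One set of structures, the saddle point and the minima on both sides as optimised at B3LYP-D3(BJ)/def2-SVP, gives a barrier in enthalpy above the separated molecules in the gas phase of 14.2 kcal/mol at B3LYP-D3(BJ)/def2-SVP, 20.7 kcal/mol at M06-2X/def2-TZVP, 20.6 kcal/mol at ωB97X-D/6-311+G(d,p), 22.7 kcal/mol at ωB97X-D/def2-TZVP and 21.2 kcal/mol at ωB97M-V/def2-TZVP. The blind forecast of 18.0 kcal/mol for the barrier in enthalpy above the separated molecules at ωB97M-V/def2-TZVP//B3LYP-D3(BJ)/def2-SVP in the gas phase proved 3.2 kcal/mol too low.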